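Notes on one step, for later use. The drawing: `C[N-:3][N+:8]#[C:9]c1cccc(F)c1.CN(C)[C:5]#[N:6]>>CN(C)[c:5]1[n:3](C)[n:8][c:9](-c2cccc(F)c2)[n:6]1`. On the left, N3 carries a methyl group and a formal negative charge, N8 beside it carries a formal positive charge, and C9 carries a fluorophenyl ring. Partner A is `C[N-:3][N+:8]#[C:9]c1cccc(F)c1`, which bears N3, N8 and C9, and partner B is `CN(C)[C:5]#[N:6]`, which bears C5 and N6. In partner B, C5 carries the dimethylamino group and N6 carries no other group. The step drawn here, read from left to right, is a 1,3-dipolar cycloaddition of a nitrile imine to a cyano group.

Two bonds form: C9-N6 and N3-C5. The product has a five-membered ring. C9-N8 and N6-C5 are both drawn triple on the left, and both sit inside the ring on the right.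

Open questions. Do these changes come in one go or in stages? Where between the two ends does the saddle point sit? Which orbital pairing has the narrower gap? What does it cost to bend each partner into shape? How high is the barrier, and where does the step end?

Now the saddle point. Bond orders are Wiberg bond orders in the IAO basis and charges are IAO charges, at B3LYP-D3(BJ)/def2-SVP. The optimised structure has lengths of 2.01 Å for C9-N6 and 2.65 Å for N3-C5 at the transition state. At the other end, the ring has C9-N6 at 1.37 Å at the product end of the path and N3-C5 at 1.37 Å. Back at the saddle point, the calculation finds C9-N6 with a bond order of 0.31 at the transition state and N3-C5 with a bond order of 0.10. The two bonds drawn triple appear there as C9-N8 with a bond order of 1.98 and N6-C5 with a bond order of 2.50. How far has each new bond come? C9-N6 has covered 24% of the way to its product bond order, and N3-C5 has covered 8% of the way to its product bond order. The two forming bonds have made 16% of their change in bond order on average, and the saddle point is early. As for the course of the path, along the path the bonds change in one stage, and along the path N3-C5 lags behind C9-N6.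

On to the orbitals: the gap from the HOMO of partner B to the LUMO of partner A at B3LYP-D3(BJ)/def2-SVP, 5.0 eV, is smaller than the gap from the HOMO of partner A to the LUMO of partner B at B3LYP-D3(BJ)/def2-SVP, 7.0 eV.

Energies next. Energies are given in electronic energy at PBE0-D3(BJ)/def2-TZVP//B3LYP-D3(BJ)/def2-SVP in the gas phase and a barrier is counted from the complex of the two partners, unless something else is named. What does the bending cost? The electronic distortion energy of partner B at B3LYP-D3(BJ)/def2-SVP in the gas phase, 2.2 kcal/mol, is smaller than that of partner A, 15.4 kcal/mol. Set against that cost is an electronic interaction energy of -16.4 kcal/mol between the two distorted partners at the transition state at B3LYP-D3(BJ)/def2-SVP in the gas phase.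

How high is the climb? The calculation gives a barrier of 11.6 kcal/mol in electronic energy above the complex of the two partners at PBE0-D3(BJ)/def2-TZVP//B3LYP-D3(BJ)/def2-SVP in the gas phase. The step closes with a -85.6 kcal/mol reaction energy in electronic energy between the minima at the two ends of the path at PBE0-D3(BJ)/def2-TZVP//B3LYP-D3(BJ)/def2-SVP in the gas phase.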